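`Fc1ccc([C:2]#[N+:3][O-:5])cc1.C[C:4]#[C:6]Br`

Five atoms make up the ring in which everything happens: C2, N3 and O5 from one molecule, C4 and C6 from the other. To name the players, partner A is `[O-:5][N+:3]#[C:2]c1ccc(F)cc1`, which bears C2, N3 and O5, and partner B is `C[C:4]#[C:6]Br`, which bears C4 and C6. The whole step is `Fc1ccc([C:2]#[N+:3][O-:5])cc1.C[C:4]#[C:6]Br>>C[c:4]1[o:5][n:3][c:2](-c2ccc(F)cc2)[c:6]1Br`.

Reading the drawn structures, two new bonds have to appear. C2-C6 forms between the carbon that carries the fluorophenyl ring and the alkyne carbon that carries bromine. O5-C4 forms between the oxygen that bears the formal negative charge and the alkyne carbon that carries the methyl group. No bond is broken outright; the triple bonds of both molecules give up part of their multiplicity as the five-membered heterocycle closes. The product has bromine next to the aryl-bearing carbon and the methyl group next to oxygen.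

How close have the two ends come at the saddle point? The optimised structure has C2-C6 at 2.28 Å and O5-C4 at 2.31 Å at the transition state. For scale, the finished ring shows C2-C6 at 1.44 Å at the product end of the path and O5-C4 at 1.34 Å.

Does one of the new bonds run in front of the other? A word on definitions is needed here: the charges are IAO charges and the bond orders are of Wiberg's kind, in the IAO basis. By that yardstick, C2-C6 and O5-C4 are about equally far along at the transition state. In the same terms, on average the two forming bonds stand at 18% of their change in bond order at the transition state, and the saddle point is early.

Which molecule hands electrons to which? On the frontier orbitals, the gap from the HOMO of partner B to the LUMO of partner A at B3LYP-D3(BJ)/def2-SVP, 5.4 eV, is smaller than the gap from the HOMO of partner A to the LUMO of partner B at B3LYP-D3(BJ)/def2-SVP, 6.8 eV.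

Now the energies, and with them the convention: barriers are counted from the separated molecules; unless something else is named they are given in electronic energy, in the gas phase, at B3LYP-D3(BJ)/def2-SVP. What does it cost to bend each molecule into the shape it has at the saddle point, and what does the contact between them pay back? In the calculation, the 16.3 kcal/mol of electronic energy to distort partner A, the 9.6 kcal/mol of electronic energy to distort partner B and the electronic interaction energy of -14.4 kcal/mol between them add up to the barrier of 11.5 kcal/mol in electronic energy above the separated molecules at B3LYP-D3(BJ)/def2-SVP in the gas phase.

Where does the step end? The closed heterocycle comes with a -83.3 kcal/mol reaction energy in electronic energy between the separate, relaxed molecules of the two sides at B3LYP-D3(BJ)/def2-SVP in the gas phase.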